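Let us put the fluoro member on the board: `F/[CH:5]=[CH:3]/[CH:4]=[CH2:9].Fc1cc(F)cc([CH:7]=[O:6])c1>>Fc1cc(F)cc([C@H:7]2[CH2:9][CH:4]=[CH:3][C@H:5](F)[O:6]2)c1`. The diene is `[CH2:9]=[CH:4]/[CH:3]=[CH:5]/F`, with fluorine sitting directly on its end carbon C5. At the other end of the diene stands the methylene carbon C9. The partner is the aldehyde `[O:6]=[CH:7]c1cc(F)cc(F)c1`, whose carbonyl offers C7 and O6, and whose aryl group carries two ring fluorines. Two bonds form, C9-C7 and C5-O6, and a ring of six atoms closes. For the second member we rub out the fluorine on C5 and write a methylthio group, which gives `C=C/C=C/SC`; the aldehyde stays as it is. The one change we make stands on an atom that gains a bond.

The forecaster reasoned that the sulfur lone pair would feed electron density into the diene. It argued that positive character at C5 would be better tolerated next to sulfur. The forecaster thought that fluorine would give such a centre no comparable help, and that it would bring two electronegative atoms together on C5. The forecaster concluded that the methylthio member should have the lower barrier by a clear margin.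

Unless something else is named, an energy here is an electronic energy at ωB97M-V/def2-TZVP on geometries from B3LYP-D3(BJ)/def2-SVP in the gas phase and a barrier is counted from the separated molecules. The members are compared by their exo transition states, and the endo ones are left out. The blind forecast that the methylthio member would have the lower barrier holds: the barrier in electronic energy above the separated molecules at ωB97M-V/def2-TZVP//B3LYP-D3(BJ)/def2-SVP in the gas phase for the methylthio member, 20.7 kcal/mol, is lower than that for the fluoro member, 22.4 kcal/mol. On the size of the gap, the blind forecast of 4.0 kcal/mol for the gap by which the methylthio member would lie below the other, both barriers taken in electronic energy above the separated molecules at ωB97M-V/def2-TZVP//B3LYP-D3(BJ)/def2-SVP in the gas phase, came out 2.3 kcal/mol too large. From one member to the other, the barrier in electronic energy above the separated molecules at ωB97M-V/def2-TZVP//B3LYP-D3(BJ)/def2-SVP in the gas phase of the fluoro member lies 1.7 kcal/mol above that of the methylthio member. A second pair of barriers belongs on the board beside that one. The barrier in electronic energy above the separated molecules at B3LYP-D3(BJ)/def2-SVP in the gas phase for the methylthio member, 16.7 kcal/mol, and that for the fluoro member, 17.7 kcal/mol, are about the same.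

Now we turn to the two transition states, where bond orders are Wiberg bond orders in the IAO basis and charges are IAO charges, at B3LYP-D3(BJ)/def2-SVP. We take the bonds one at a time. The varied group stands on C5, and the bond to ask about is C5-O6. C5-O6 has made 36% of its change in bond order at the transition state of the fluoro member, while C5-O6 has made 31% of its change in bond order at the transition state of the methylthio member. Then we walk along the diene to its other end and ask the same of C9-C7. The share of its change in bond order that C9-C7 has made at the transition state of the fluoro member, 43%, is smaller than that at the transition state of the methylthio member, 53%. Within the methylthio member we can set its two forming bonds against each other. C9-C7 is further along than C5-O6 at the transition state of the methylthio member. How does each transition state sit on its path as a whole? The transition state of the fluoro member is early, and the transition state of the methylthio member is central. Where does the step end? The reaction energy in electronic energy between the separate, relaxed molecules of the two sides at ωB97M-V/def2-TZVP//B3LYP-D3(BJ)/def2-SVP in the gas phase for the fluoro member, -34.3 kcal/mol, is lower than that for the methylthio member, -28.3 kcal/mol.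

That leaves the charges on the atoms that take up new bonds. The two members are about the same in the charge on C9 and the charge on C7, all at the transition state. We turn to the two ends of C5-O6. The charge on C5 at the transition state of the fluoro member, 0.31 e, is more positive than that at the transition state of the methylthio member, -0.12 e. At the oxygen end, the charge on O6 at the transition state of the methylthio member, -0.49 e, is more negative than that at the transition state of the fluoro member, -0.44 e. Does the charge on O6 at the transition state go along with the barrier here?

In this pair the lower barrier in electronic energy above the separated molecules at ωB97M-V/def2-TZVP//B3LYP-D3(BJ)/def2-SVP in the gas phase goes with the more negative charge on O6 at the transition state.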